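The problem as it is set concerns the step `C[C:2](=O)[CH:1](O)[C:6](O)=[C:8]=N>>[H]/N=[C:8]([C:2](C)=O)/[C:6](O)=[CH:1]\O`, in which an acetyl group changes its place on a chain of three carbon atoms. Asked for are the barrier of this step and its reaction energy. On the convention of the answer: the level is B3LYP-D3/TZVP in the gas phase and the energies are given in electronic energy, unless something else is named; a barrier is counted from the reactant as the data set optimised it on its own. The energies are the RGD1 data set's own, at B3LYP-D3/TZVP; the set assigned the saddle point to this reaction with a trained classifier and reports no path followed from it at a DFT level; bond orders and charges are ours, at B3LYP-D3(BJ)/def2-SVP on the data set's geometries. The data set lists this step in the opposite direction: the side told here as the reactant is the one that it lists as the product, and the barrier told here is counted from the data set's own energies of the saddle point and of that side.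

The solution begins with the drawn structures. In the reactant `C[C:2](=O)[CH:1](O)[C:6](O)=[C:8]=N` the acetyl carbon C2 is bonded to C1, a carbon that bears a hydrogen and a hydroxyl group. C1 is bonded to C6, which bears a second hydroxyl group and is drawn with a double bond to C8. C8 in turn is drawn with a double bond to nitrogen, so that two double bonds meet at this carbon. In the product `[H]/N=[C:8]([C:2](C)=O)/[C:6](O)=[CH:1]\O` the acetyl carbon stands on C8, the carbon-nitrogen double bond remains, and the double bond of the chain lies between C6 and C1. Two bonds are exchanged as drawn: C2-C1 breaks and C8-C2 forms. With them C6-C8 drops to a single bond and C6-C1 rises to a double bond. C2 is bonded to C1 on one side and to C8 on the other, and C6 stands between these two, so the reacting atoms C1, C6, C8 and C2 close a ring of four atoms at the saddle point.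

What height of barrier would such an arrangement suggest? The forecaster reasoned that an acyl group should migrate more readily than an alkyl group, because its carbonyl carbon could take up electron density while bridging. It thought that the hydroxyl group on C1 would stabilise the positive character developing at the vacated carbon, and that C8 would be an electrophilic site ready to receive the bridging carbon. Against this the forecaster judged a shift of this kind to be geometrically awkward, and it expected that the cumulated double bonds would have to twist. For this case the calculation gives a barrier of 49.6 kcal/mol in electronic energy at B3LYP-D3/TZVP in the gas phase (above the reactant as the data set optimised it on its own). On the barrier: the blind forecast of 34.0 kcal/mol for the barrier in electronic energy at B3LYP-D3/TZVP in the gas phase (above the reactant as the data set optimised it on its own) lies 15.6 kcal/mol under the calculated value.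

The next question is what the bridging carbon looks like at the saddle point. The forecaster reasoned that the hydroxyl group should assist the breaking at C1, so that the breaking bond would be somewhat less stretched than the forming bond would be long. It expected both contacts to be stretched to a like degree and the two changes to be roughly synchronous. The calculated geometry shows C2-C1 at 1.76 Å and C8-C2 at 1.70 Å at the transition state. On the breaking bond: the forecast of 2.08 Å for C2-C1 is 0.32 Å longer than the calculated value. On the forming bond: the forecast of 2.16 Å for C8-C2 is 0.46 Å longer than the calculated value.

Lengths alone do not say what share of its change each bond has made, and for that the bond orders are needed; charges are IAO charges and bond orders are Wiberg bond orders in the IAO basis, at B3LYP-D3(BJ)/def2-SVP on the data set's geometries. The calculation gives C2-C1 with a bond order of 0.65 at the transition state and C8-C2 with a bond order of 0.66. On how far each has come: C2-C1 has made 30% of its change in bond order, and C8-C2 has made 69% of its change in bond order. By this measure the two changes are less synchronous than the forecaster expected, with the forming bond further along at the saddle point. For the two bonds of the chain the calculation gives C6-C8 with a bond order of 1.10 and C6-C1 with a bond order of 1.06. What is shown here is one picture at the saddle point, and it says nothing on which change happens first.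

There remains the balance between the two sides. The calculation gives a reaction energy of -16.3 kcal/mol in electronic energy at B3LYP-D3/TZVP in the gas phase (between the molecules of the two sides, each as the data set optimised it on its own). For the back reaction the same saddle point gives a 65.9 kcal/mol reverse barrier in electronic energy at B3LYP-D3/TZVP in the gas phase (above the product as the data set optimised it on its own).

In short: a barrier of 49.6 kcal/mol in electronic energy at B3LYP-D3/TZVP in the gas phase (above the reactant as the data set optimised it on its own); a reaction energy of -16.3 kcal/mol in electronic energy at B3LYP-D3/TZVP in the gas phase (between the molecules of the two sides, each as the data set optimised it on its own).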